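No bond has to be broken outright in `CC(C)C/[C:4](C)=[S+:3]/[O-:9].CC(=O)[C:8]#[CH:1]>>CC(=O)[C:8]1=[CH:1][O:9][S:3][C@@:4]1(C)CC(C)C`; the bonds to be made are C4-C8 and O9-C1. As drawn, from left to right, this step is a 1,3-dipolar cycloaddition of a sulfine (a thiocarbonyl oxide) to an alkyne. This sulfine has two forms, and this step starts from the one with the larger group on carbon across from the oxygen; its barrier and reaction energy count from that form alone. The sulfine carries a methyl group and an isobutyl group on C4, which is doubly bonded to S3; S3 bears the formal positive charge and is singly bonded to O9, which bears the formal negative charge. The alkyne is terminal: C8, the partner of C4, bears an acetyl group, and C1, the partner of O9, bears a hydrogen. C4-S3 drops to a single bond, and C8-C1 drops from a triple to a double bond. The product carries no formal charges and contains a five-membered ring, running C4, C8, C1, O9, S3. In this ring C4 is a stereocentre, drawn with one configuration, with S3, C8, the methyl group and the isobutyl group as its four substituents. Every structure stays as optimised in the gas phase; a solvent model changes the energy alone; barriers are told in electronic energy, at B3LYP-D3(BJ)/def2-SVP; as its zero a barrier has the separated molecules. This step has a barrier of 4.4 kcal/mol in the gas phase and one of 8.0 kcal/mol in a conductor-like polarizable continuum model of acetonitrile; that makes a shift of +3.6 kcal/mol. With 695 steps of this class counted, the barrier shifts by a median of +3.1 kcal/mol, in eight of ten steps by +1.5 kcal/mol to +4.2 kcal/mol; this step belongs to those counted and lies within that span. If a further step of this class is in question, add 3.1 kcal/mol to its barrier in the gas phase to estimate the one in the conductor-like model of acetonitrile, plus or minus 1.6 kcal/mol, the farthest that the span runs from its median; the margin is on the shift alone, not on how true the continuum model is; at 1.6 kcal/mol the margin is over half of the median's 3.1 kcal/mol: the rule says which way the barrier shifts rather than how far. Worked through for this step, 4.4 kcal/mol plus 3.1 kcal/mol equals 7.5 kcal/mol; computed in the conductor-like model of acetonitrile, the barrier is 8.0 kcal/mol, a distance of 0.5 kcal/mol, inside the margin; had nothing been added, 3.6 kcal/mol would lie between the two. Oxidised sulfur needs a larger basis than def2-SVP. This step's gas-phase barrier is better taken from ωB97M-V/def2-TZVP, which on the same geometries gives 17.1 kcal/mol.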